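Read off the structures as drawn, the groups at the reacting atoms come into view with the reaction itself: `C=CC[N+:1](=[CH2:9])[O-:5].C[C:6]#[CH:4]>>C=CC[N:1]1[CH2:9][CH:4]=[C:6](C)[O:5]1`. The step drawn here, read from left to right, is a 1,3-dipolar cycloaddition of a nitrone to an alkyne.

The nitrone `C=CC[N+:1](=[CH2:9])[O-:5]` holds its three reacting atoms in a row: C9, N1 and O5. C9 is a methylene end with two hydrogens and no other substituent, joined to N1 by a double bond. N1, the middle atom of the row, bears the formal positive charge and one substituent, an allyl group. That group is attached through its own methylene carbon, which separates its carbon-carbon double bond from N1, and this double bond is drawn unchanged on both sides of the arrow. O5 bears the formal negative charge and has N1 as its one neighbour. The alkyne `C[C:6]#[CH:4]`, propyne, differs at its two reacting atoms: C4 is the terminal carbon and carries one hydrogen, while C6 carries the methyl group. Neither the allyl group nor the methyl group holds a bond that changes; each stands one bond from a reacting atom.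

Two bonds form, both between the partners. C9-C4 is a new carbon-carbon bond, and it joins the methylene end of the nitrone to the terminal carbon of the alkyne. O5-C6 is a new carbon-oxygen bond, and it joins the oxygen to the carbon that holds the methyl group. No bond is drawn as breaking. C9-N1 drops to a single bond. C4-C6 drops to a double bond. N1-O5 is drawn single on both sides of the arrow.

In the product `C=CC[N:1]1[CH2:9][CH:4]=[C:6](C)[O:5]1` both formal charges are gone, and N1 is a neutral ring nitrogen that still bears the allyl group. The ring of this product runs from N1 through C9, C4, C6 and O5 back to N1, and it holds five atoms. C9 is now a ring methylene, C4 keeps its one hydrogen, and C6 keeps the methyl group and is bonded to O5. At the saddle point the reacting atoms form a ring of five atoms.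

Counted from the complex of the two partners, the energies are electronic, at B3LYP-D3(BJ)/def2-SVP in the gas phase; how far a bond has come is measured by the share made of its change in Wiberg bond order from end to end of the path. The barrier comes to 14.6 kcal/mol, the reaction energy to -44.7 kcal/mol. The saddle point in numbers: C9-C4 2.18 Å (bond order 0.35) and O5-C6 2.19 Å (bond order 0.27). There the two forming bonds have come 30% of their way on the mean; in its class, 223 steps computed alike, the median is 31% and eight of ten lie between 28% and 33%: this step lies inside that span. Up to a reaction energy of -43.3 kcal/mol, their median, these steps make up the more downhill half, with saddle points at a median of 29%; the other half at 32%: in this class the bonds have come less far at the saddle points of the more downhill steps; this step is of the more downhill half. Three classes, computed alike and ordered by their median reaction energies, each with that median and, behind it, the median of how far the bonds have come at its saddle points: this step's own class, 223 steps: -43.3 kcal/mol, 31%; 53 steps of the kind a [2+2] cycloaddition of a ketene with an alkene to a cyclobutanone: -28.4 kcal/mol, 41%; 90 steps of the kind a retro-Diels-Alder loss of an alkyne from a 7-oxanorbornadiene to a furan: +11.2 kcal/mol, 60%. On a next step of this step's class allow for 3 points to either side of the class's median: eight of ten or more of its steps lie within that; less far the more downhill that next step is.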